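Take the drawn structures: `c1c(cccc1)C(OC([C@@H]1N2C([C@@H](C[CH:3]=[CH2:4])[C@H]2S(=O)(=O)C1(C)C)=O)=O)c1ccccc1.C1CCCCC1[C:2]#[N+:1][O-:5]>>[C@H]1(N2[C@@H]([C@@H](C2=O)C[C@@H:3]2[O:5][N:1]=[C:2]([CH2:4]2)C2CCCCC2)S(C1(C)C)(=O)=O)C(OC(c1ccccc1)c1ccccc1)=O`. On the left stands the substrate, a four-membered lactam ring fused to a five-membered ring that holds the sulfone sulfur. An ester with two phenyl groups sits on the five-membered ring. The lactam ring carries an allyl side chain, and that chain ends in the alkene C3 and C4, with C4 as the methylene end. Its partner is the cyclohexyl nitrile oxide, where C2 bears the cyclohexyl ring and is bonded to N1, and N1 is bonded to O5. On the right, C4-C2 forms and C3-O5 forms, the C4-C3 double bond becomes single, and the C2-N1 triple bond becomes double. The product has a new five-membered ring that holds one oxygen and one nitrogen. As drawn, the step is a cycloaddition of a nitrile oxide to a terminal alkene.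

The forecaster saw the drawings, the bonds that change, the method and the questions, and no number. The forecaster judged the alkene to be essentially unactivated. It reasoned that the methylene spacer would let the lactam and sulfone lower the alkene orbitals only slightly. The forecaster expected an ordinary alkyl nitrile oxide reaction, with the bending of the linear dipole as the main cost. It also reasoned that the strongly exothermic ring formation implied an early transition state with long forming bonds. The forecaster argued that the polar dipole could sit against the sulfone, lactam and ester groups, and that some of this attraction must be given up on moving onto the alkene. The forecaster concluded that this would raise the barrier above the value for separated partners. For the geometry, the forecaster expected carbon-carbon bond formation to be more advanced than carbon-oxygen bond formation. It reasoned that C3-O5 would be longer, since the oxygen end would form its bond later and the substituent would sit on C3.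

The origin of structures and energies is a neural network potential, OrbMol v2. The potential imitates ωB97M-V/def2-TZVPD. A small network taught on similar steps at the potential's target DFT level corrected geometries and energies alike. The measure is gas-phase electronic energy, from the complex of the two partners.

Turning to the energy, this step shows a barrier that comes to 15.8 kcal/mol. The blind forecast of 15.0 kcal/mol for the barrier lay 0.8 kcal/mol too low. The whole step carries a reaction energy that comes to -47.8 kcal/mol from one end of the path to the other. Just one starting arrangement and conformer of the partners was followed.

Now the geometry of the saddle point. Charges and Wiberg bond orders come from GFN2-xTB. The drawn alkene appears there as C4-C3 with a bond order of 1.70 at the transition state. The nitrile oxide shows C2-N1 with a bond order of 2.11 beside N1-O5 with a bond order of 1.35.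

Next comes the new carbon-carbon bond. In the product it shows C4-C2 measuring 1.51 Å at the path's end. The saddle point has C4-C2 with a bond order of 0.26 at the saddle and C4-C2 at 2.19 Å at the transition state. The forecast of 2.21 Å for C4-C2 ended up 0.02 Å too long.

The carbon-oxygen bond remains. The product gives C3-O5 at 1.45 Å at the path's product end. At the transition state the computation shows C3-O5 with a bond order of 0.18 at the saddle point and C3-O5 at 2.31 Å in the transition state. The guess of 2.40 Å for C3-O5 came out 0.09 Å too long.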